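Start with the groups around the reacting atoms. In `Cl[C:3]#[N+:4][O-:7]` the carbon C3 carries a chlorine and is joined to N4, which bears the formal positive charge, while O7 at the other end bears the negative one. In `C[C:6](C)=[CH:2]Cl` the carbon C2 holds a chlorine and a hydrogen, and C6 holds two methyl groups. The product `C[C:6]1(C)[O:7][N:4]=[C:3](Cl)[C@H:2]1Cl` is a five-membered ring. C3-C2 forms and O7-C6 forms in the same step, and no bond is cut.

The forecaster reasoned that oxygen should go to the alkene carbon with two methyl groups, which it thought could best carry positive charge. It reasoned that the carbon end would then meet the open alkene carbon, away from the methyl groups. The forecaster thought the three substituents on the alkene would make the climb somewhat harder than for a plain terminal alkene. It reasoned that the chlorine on the dipole should make that partner keener to react, and that such dipoles would need little bending. For the energy released, the forecaster argued that swapping two pi bonds for two sigma bonds should pay well, and that the quaternary carbon and the two chlorines would take a little back.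

Now the heights need a convention: unless something else is named, an energy here is an electronic energy at ωB97M-V/def2-TZVP on geometries from B3LYP-D3(BJ)/def2-SVP in the gas phase, and a barrier is counted from the separated molecules. For this saddle point, whose reacting atoms form a ring of five, the calculation finds a barrier of 10.7 kcal/mol in electronic energy above the separated molecules at ωB97M-V/def2-TZVP//B3LYP-D3(BJ)/def2-SVP in the gas phase. The blind forecast of 13.0 kcal/mol for the barrier in electronic energy above the separated molecules at ωB97M-V/def2-TZVP//B3LYP-D3(BJ)/def2-SVP in the gas phase was 2.3 kcal/mol too high. The two partners can also stick to each other beforehand, and taking that pair as the starting point leaves a barrier of 15.6 kcal/mol in electronic energy above the complex of the two partners at ωB97M-V/def2-TZVP//B3LYP-D3(BJ)/def2-SVP in the gas phase.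

The zero is one choice and the method is another. Keeping the structures of the saddle point and of the minima on both sides as B3LYP-D3(BJ)/def2-SVP gave them, the barrier in electronic energy above the separated molecules in the gas phase is 5.8 kcal/mol at B3LYP-D3(BJ)/def2-SVP, 8.2 kcal/mol at B3LYP-D3(BJ)/def2-TZVP, 9.0 kcal/mol at PBE0-D3(BJ)/def2-TZVP and 10.7 kcal/mol at ωB97M-V/def2-TZVP. On the energy of the ring closure as a whole: the blind forecast of -42.0 kcal/mol for the reaction energy in electronic energy between the separate, relaxed molecules of the two sides at ωB97M-V/def2-TZVP//B3LYP-D3(BJ)/def2-SVP in the gas phase was 18.5 kcal/mol too high.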